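`Fc1ccccc1[C:4]#[N+:5][S-:7].CC(=O)O[CH:1]=[CH2:8]`

C4-C1 and S7-C8 are the two bonds that have to be made, and the drawing asks for none to be broken outright: `Fc1ccccc1[C:4]#[N+:5][S-:7].CC(=O)O[CH:1]=[CH2:8]>>CC(=O)O[C@H:1]1[C:4](c2ccccc2F)=[N:5][S:7][CH2:8]1`. Take nothing on trust, so read the left side atom by atom. C4 bears the fluorinated benzene ring and is joined to N5 by a triple bond. N5 is joined to S7. N5 carries a formal positive charge and S7 a formal negative one. In the partner, C1 bears the acetate oxygen, and a double bond joins it to C8, a methylene end.

Now check the right side the same way. The product holds a five-membered ring. Walk round it: C1, C4, N5, S7, C8, and back to C1. C1-C8 drops to a single bond. C4-N5, drawn triple on the left, is drawn double on the right. The neighbours of C4 are now C1, N5 and the fluorinated ring. S7 is bonded to N5 and C8. The acetate group stays on C1. Neither formal charge remains on the right.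

The step drawn here, read from left to right, is a 1,3-dipolar cycloaddition of a nitrile sulfide to an alkene.

A drawing fixes the two ends and is silent on what lies between them. Three things stay open: where the transition state stands, how high the barrier is, and what the distances C4-C1 and S7-C8 are along the way. The bond orders are of Wiberg's kind, in the IAO basis and the charges are IAO charges. Here, energies are given in electronic energy at B3LYP-D3(BJ)/def2-SVP in the gas phase, unless something else is named, and a barrier is counted from the complex of the two partners. The path runs in one stage.

Where, then, does the transition state lie? The transition state lies at 41% of the stretch of the path in which the bonds change. Judged by how far the bond changes have come, the transition state is early.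

How long are C4-C1 and S7-C8 at that place on the path? 41% into the stretch of the path in which the bonds change, the electronic energy at B3LYP-D3(BJ)/def2-SVP in the gas phase stands at 16.0 kcal/mol above the complex of the two partners; C4-C1 is 2.20 Å long (bond order 0.31), S7-C8 is 2.61 Å long (0.32).

How high is the barrier? The calculation arrives at a barrier in electronic energy above the complex of the two partners at B3LYP-D3(BJ)/def2-SVP in the gas phase that comes to 16.0 kcal/mol. Beside it stands a barrier in electronic energy above the complex of the two partners at ωB97M-V/def2-TZVP//B3LYP-D3(BJ)/def2-SVP in the gas phase that comes to 17.5 kcal/mol.

How short have C4-C1 and S7-C8 become at a point close to the end of that stretch? 96% into the stretch of the path in which the bonds change, the electronic energy at B3LYP-D3(BJ)/def2-SVP in the gas phase stands at 16.5 kcal/mol below the complex of the two partners; C4-C1 is 1.58 Å long (bond order 0.92), S7-C8 is 2.13 Å long (0.88). At 96% of that stretch the path is not yet at its end: the energy there lies 14.2 kcal/mol above the minimum at the product end of the path. In the calculation the step has a -30.7 kcal/mol reaction energy in electronic energy between the minima at the two ends of the path at B3LYP-D3(BJ)/def2-SVP in the gas phase. With the geometries unchanged, a better level, ωB97M-V/def2-TZVP, gives this step a reaction energy of -41.7 kcal/mol.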